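A: The five-membered ring with its sulfur and two nitrogens comes through the step untouched, along with its methyl group, the propanoyl group on a ring nitrogen and the propanoyl amide on the ring carbon between sulfur and nitrogen.

B: The stereocentre that carries the methyl group stays as well. Here is the step: `[CuH:3]<-1(<-[CH:4](=[CH2:2]1)CC[C@@]1(SC(=NN1C(=O)CC)NC(=O)CC)C)(<-[P](C)(C)C)<-[P](C)(C)C>>[Cu:3](<-[P](C)(C)C)(<-[P](C)(C)C)[CH2:2][CH2:4]CC[C@@]1(SC(=NN1C(=O)CC)NC(=O)CC)C`

A: In kind, the step is an insertion of an alkene into a copper-hydrogen bond that leaves copper on the end carbon.

B: What sits on the metal?

A: The ligands on Cu3 at the start include two trimethylphosphine ligands. H3 and the alkene C4-C2 sit on Cu3 as well, and a chain of two methylene groups links C4 to the ring.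

B: Which atoms move?

A: In the drawing C4-H3 forms, and Cu3-H3 and Cu3-C4 break.

B: The origin of the energies and coordinates is a neural network potential, OrbMol v2; the potential was trained to reproduce ωB97M-V/def2-TZVPD, and a small network, taught at that level on copper hydride insertions that leave copper on the inner carbon and on like steps at other metals, but on none that leave copper on the end carbon, corrected both geometries and energies.

A: Which spin state does the complex carry?

B: The complex was taken as a singlet throughout.

A: Does the hydrogen have another carbon to go to?

B: The direction of addition was set by the drawing and not found by the calculation, and the direction with Cu3 on C4 is not told here.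

A: Do the ring and its amide groups get a turn?

B: No other reactive group of the molecule was tried.

A: Where does the complex come from?

B: This is one step of the cycle, from a complex taken as formed.

A: Take me along the path of the hydrogen.

B: Cu3-H3 is 1.60 Å in the starting form and 1.64 Å at the top of the barrier. C4-H3 is 1.64 Å at the top of the barrier.

A: And the alkene carbons?

B: C4-C2 is 1.35 Å in the starting form and 1.42 Å at the top of the barrier. In the starting form Cu3-C4 is 2.26 Å, at the top of the barrier 2.15 Å.

A: And in the final form?

B: No bond lengths are given for the end, as too few were checked.

A: What about the energies?

B: Barriers are counted from the first minimum, in gas-phase electronic energy.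

A: This step has a barrier that comes to 11.1 kcal/mol.

B: A single initial conformer underlies the barrier.

A: The second minimum sits 14.7 kcal/mol below the first. The final form then faces an activation barrier of 25.8 kcal/mol for the way back.

B: What do those energies leave aside?

A: Electronic energies include no zero-point energy, while a hydrogen moves in this step.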